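Bonds to make and break in `[H]/[N:4]=[CH:1]/[CH2:8][CH:5](C)[NH:7]C>>C/[N:7]=[CH:5]/C.[NH2:4][CH:1]=[CH2:8]`: N4-H7 has to form, N7-H7 and C5-C8 have to break. This step is classed by the bonds that change in it: a hydrogen-nitrogen bond forms, a carbon-carbon bond breaks, a hydrogen-nitrogen bond breaks, a carbon-carbon single bond becomes a double bond, a carbon-nitrogen single bond becomes a double bond and a carbon-nitrogen double bond becomes a single bond; the other members are steps that start from one molecule, taken from a public data set and computed anew, that share this pattern. Of a structure only the changing bonds, and which of them have an atom in common, decide on membership; 10 non-hydrogen atoms is the largest member's size.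

The reactant, `[H]/[N:4]=[CH:1]/[CH2:8][CH:5](C)[NH:7]C`, is one open chain. One end is an imine: N4 is double-bonded to C1 and carries one hydrogen of its own, and C1 carries one hydrogen. The other end is a secondary amine: N7 carries a methyl group and H7, and it is attached to C5, which also bears a methyl group and a hydrogen. C8, a methylene, links C1 to C5. In the same step H7 passes from N7 to N4 and the chain parts at C5-C8. At the saddle point the reacting atoms N4, C1, C8, C5, N7 and H7 form a ring of six atoms. Two molecules come out. One is the imine `C/[CH:5]=[N:7]/C`, where C5-N7 rises to a double bond, leaving C5 with its methyl group and hydrogen and N7 with its methyl group. The other is the enamine `[CH2:8]=[CH:1][NH2:4]`, where C1-C8 rises to a double bond, N4-C1 drops to a single bond, and N4 now bears two hydrogens.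

Counted from the minimum at the reactant end of the path: electronic energies, gas phase, geometries from B3LYP-D3(BJ)/def2-SVP throughout. This step's barrier is 33.0 kcal/mol at B3LYP-D3(BJ)/def2-SVP and 39.4 kcal/mol at ωB97M-V/def2-TZVP: it moves by +6.4 kcal/mol. In its class, 46 steps computed alike, the same change comes to +7.7 kcal/mol in the median and to between +5.1 kcal/mol and +9.6 kcal/mol in eight of ten: this step lies inside that span. The barrier at ωB97M-V/def2-TZVP of a next step computed alike is estimated by its barrier at B3LYP-D3(BJ)/def2-SVP with the class's median added, give or take 2.6 kcal/mol: in the class itself that held for eight of ten or more of the steps. With nothing added this step's barriers at B3LYP-D3(BJ)/def2-SVP and at ωB97M-V/def2-TZVP lie 6.4 kcal/mol apart; adding the median gives 40.7 kcal/mol and leaves 1.3 kcal/mol: within the allowance. This step is one of the 46 steps counted.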